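`[H]/[N:8]=[C:3]1\[O:13][CH2:2][O:12][CH2:14]1>>[NH:8]1[C:3](=[O:13])[CH2:14]1.[O:12]=[CH2:2]` is the first reaction. `C=CN(C)[NH:5][CH2:9][OH:7]>>[H]/[C-:9]=[NH+:5]/N(C)C=C.[OH2:7]` is the second reaction. For the five-membered ring that gives off formaldehyde and the hydroxymethyl hydrazine that gives off water, how far apart do the two barriers stand in electronic energy, how far apart in free energy, and by how much does the gap move between the two?

I start with the first reaction. The reactant is `[H]/[N:8]=[C:3]1\[O:13][CH2:2][O:12][CH2:14]1`. It is one ring of five atoms. I walk round it: C3, O13, C2, O12, C14, and back to C3. Two ring atoms are oxygens, O13 and O12. C2 is a methylene group between them. C14 is a methylene group too, held between O12 and C3. C3 carries no hydrogen. It holds a double bond out of the ring to N8, and N8 carries one hydrogen. I call it an imino group on a dioxolane ring. I count the bonds to hydrogen: two on C2, two on C14, one on N8. Five.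

Now the changes. N8-C14 forms. C14-O12 breaks. C2-O13 breaks. One bond forms and two break. Three further bonds are drawn differently on the two sides. O12-C2 rises to a double bond. C3-O13 rises to a double bond. N8-C3 drops to a single bond. I list the atoms involved: N8, C3, O13, C2, O12, C14. At the saddle point these reacting atoms form a ring of six atoms. The products next. `[NH:8]1[C:3](=[O:13])[CH2:14]1` is a ring of three atoms, N8, C3 and C14, with a carbonyl group at C3 that was absent at the start. `[O:12]=[CH2:2]` is formaldehyde, built from C2 and O12. All five hydrogens stay on the atoms that held them.

I move to the second reaction. The reactant is `C=CN(C)[NH:5][CH2:9][OH:7]`. It is an open chain. An unlabelled nitrogen carries a vinyl group and a methyl group. It is bonded to N5. N5 carries one hydrogen and is bonded to C9. C9 is a methylene carbon, and one of its two hydrogens is H9. C9 also bears the hydroxyl group, whose oxygen is O7. Two nitrogens side by side: a hydrazine, with a hydroxymethyl group on N5. I count bonds to hydrogen again: three on the vinyl group, three on the methyl group, one on N5, two on C9, one on O7. Ten.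

The changes. O7-H9 forms. C9-H9 breaks. C9-O7 breaks. Again one bond forms and two break. C9-N5 rises to a double bond. Both departing atoms, H9 and O7, leave the same carbon, C9. At the saddle point three of the four named atoms form a ring, and a bond that changes lies outside it. The products: `[OH2:7]` is water, in which O7 now holds the former H9 beside its own hydrogen. `[H]/[C-:9]=[NH+:5]/N(C)C=C` keeps the vinyl and methyl groups untouched. In it C9 has one hydrogen and a formal negative charge, and N5 has its hydrogen and a formal positive charge.

I set the two drawings side by side. Alike: each reactant holds nitrogen, carbon and oxygen. Each sets free a small molecule that carries away an oxygen. In each, one bond forms, two break, and a carbon-nitrogen bond changes its order. Different: one reactant is a ring and the other a chain. The carbon-nitrogen bond goes from double to single in the first reaction and from single to double in the second reaction. The first reaction ends in two products free of formal charge; the second reaction ends in one with a plus and a minus on neighbouring atoms. The first reaction closes a new ring of three atoms; the second reaction closes none in its products. Put in terms of atoms and molecule counts, in the second reaction a hydrogen is among the atoms whose bonds form or break, in the first reaction none is; both start from one molecule and end as more than one.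

All barriers here stand at ωB97M-V/def2-TZVP on geometries from B3LYP-D3(BJ)/def2-SVP in the gas phase; each barrier is counted from the minimum at the reactant end of the path. Zero-point and thermal terms come from a frequency calculation at B3LYP-D3(BJ)/def2-SVP, at 298.15 K. From electronic energy to free energy, the first reaction's barrier in kcal/mol reads 67.3 (electronic energy), 62.6 (zero-point energy added), 63.4 (enthalpy), 62.0 (free energy, harmonic, 1 atm), 62.0 (free energy, low modes after Grimme, 1 M). The second reaction's barrier in kcal/mol: electronic energy 64.9; with zero-point energy 60.3; enthalpy 60.6; free energy (harmonic, 1 atm) 59.9; free energy (low modes after Grimme, 1 M) 59.9. From 1 atm to 1 M neither free-energy barrier moves: in each reaction one species becomes one saddle point. The low modes' treatment after Grimme moves the first reaction's barrier by about 0.0 and the second's by about +0.1 kcal/mol in the last step, apart from the standard state.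

For the ring that releases formaldehyde and the chain that releases water, adding zero-point energy moves the first reaction's barrier by -4.7 and the second's by -4.6 kcal/mol: about the same step in both. Against my counts off the drawings, the first reaction has five modes above 2,500 cm-1 in the reactant and five at the saddle point; the second has ten and nine; in both the first count equals the number of bonds to hydrogen atoms. With the bonds to hydrogen set apart from the rest, of the two zero-point steps the modes above 2,500 cm-1 give +0.4 in the first reaction and -4.2 kcal/mol in the second, 4.6 kcal/mol apart, the lower in the second reaction; all other modes together give -5.1 in the first and -0.4 kcal/mol in the second. Set beside other pairs, this pair's two zero-point steps are about the same; in 78 of 100 pairs of this kind the zero-point step is the lower where a hydrogen is among the atoms whose bonds form or break. As for the imino ring that splits through six atoms, the first reaction's zero-point step, -4.7 kcal/mol, lies below the first tenth of the 117 reactions from one molecule with no hydrogen among the atoms whose bonds form or break, whose changing bonds close a ring of six: median -2.2, first and last tenth -3.9 and -0.5 kcal/mol. Now the hydroxymethyl chain whose hydrogen goes over to its own oxygen: the second reaction's zero-point step, -4.6 kcal/mol, lies between the first and the last tenth of the 345 reactions from one molecule, where a hydrogen goes from carbon to oxygen: median -4.1, first and last tenth -5.2 and -2.9 kcal/mol. Back to my question on formaldehyde release and water release: the first reaction's barrier less the second's is +2.4 kcal/mol in electronic energy and +2.1 kcal/mol in free energy (low modes after Grimme, 1 M): the gap moves by no more than 1.0 kcal/mol.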